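`[H]/N=[CH:1]/C.C=[C:2](C)[NH2:7]`

Start with what hangs on the reacting atoms. C1 carries a methyl group and the hydrogen H1, and it is double-bonded to a nitrogen that bears one hydrogen. C2 carries a methyl group and an amino group, whose nitrogen is N7, and it is double-bonded to a methylene end. The reaction as drawn is `[H]/N=[CH:1]/C.C=[C:2](C)[NH2:7]>>C=[CH:2]C.[H]/N=[C:1](/C)[NH2:7]`. A carbon-hydrogen bond forms, a carbon-nitrogen bond forms, a carbon-hydrogen bond breaks and a carbon-nitrogen bond breaks: this step and the other members of its class, steps that start from two molecules, taken from a public data set and computed anew, share this pattern of bonds. The sorting looks at the changing bonds and at which of them share an atom, at nothing beyond in the molecules; the members hold up to 9 non-hydrogen atoms. One partner is a small imine, ethanimine, with C1 as its carbon end. The other is an enamine, with the amino group on the inner carbon of a three-carbon chain. Neither molecule holds a ring as drawn. On the imine side, C1-H1 breaks. On the enamine side, C2-N7 breaks. Across the two partners, C2-H1 forms and N7-C1 forms. At the saddle point, the reacting atoms C1, H1, C2 and N7 form a ring of four atoms. New in the products are a hydrogen on C2, which gives propene, and an amino group on C1, which gives an amidine: C2 now bears the former H1 and C1 now bears N7. Barriers from the separated molecules, in electronic energy, in the gas phase, on geometries optimised at B3LYP-D3(BJ)/def2-SVP. +6.5 kcal/mol: by so much this step's barrier moves from B3LYP-D3(BJ)/def2-SVP, 76.2 kcal/mol, to ωB97M-V/def2-TZVP, 82.7 kcal/mol. Among the 60 steps of its class computed alike the median move is +6.6 kcal/mol; between +4.9 kcal/mol and +11.8 kcal/mol lie eight of ten: this step lies inside that span. What carries over to a next step computed alike is the barrier at B3LYP-D3(BJ)/def2-SVP plus the class's median, with an allowance of 5.2 kcal/mol, as an estimate of the barrier at ωB97M-V/def2-TZVP: it held in eight of ten or more of these steps. This step itself: 76.2 kcal/mol at B3LYP-D3(BJ)/def2-SVP against 82.7 kcal/mol at ωB97M-V/def2-TZVP, 6.5 kcal/mol apart; with the median added 82.8 kcal/mol, 0.1 kcal/mol apart: within the allowance. This step is one of the 60 steps counted.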